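`[C@@H](C)(N)C(N1C(N(Cc2ccccc2)C[CH:5]1)=O)=O.[CH2:6]=[CH:9]C#N`

A: The bonds to look at are C5-C6 and C6-C9 in `[C@@H](C)(N)C(N1C(N(Cc2ccccc2)C[CH:5]1)=O)=O.[CH2:6]=[CH:9]C#N>>O=C(N1C(=O)N(Cc2ccccc2)C[C@H:5]1[CH2:6][CH:9]C#N)[C@H](C)N`. C5-C6 forms, nothing is drawn as breaking, and C6-C9 becomes single.

B: What sits on the reacting atoms?

A: C5 is a ring carbon with one hydrogen and the unpaired electron, bonded to the ring nitrogen that bears the acyl group with the amine. C6 is the methylene end of the acrylonitrile, and C9 carries the cyano group.

B: And the ring itself?

A: The ring of the substrate has five atoms, one of them a carbonyl carbon. In the product, C6 is a methylene between C5 and C9, and the unpaired electron stands on C9, beside the cyano group. The drawing shows an attack of a carbon radical on an alkene bearing an acceptor group.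

B: How far apart are C5 and C6 at the saddle, and how far has C6-C9 stretched?

A: The computation gives a C5-C6 distance of 2.27 Å at the saddle point, beside C6-C9 measuring 1.36 Å at the saddle point. The acrylonitrile shows C6-C9 at 1.33 Å at the start of the path. The other picture has C5-C6 at 1.54 Å at the product end and C6-C9 measuring 1.49 Å at the path's end.

B: How high is the step?

A: For the energies, counting starts at the two partners' complex, in gas-phase free energy (298 K, 1 atm, Grimme's treatment of low modes). The source of geometries and energies is a neural network potential, OrbMol v2. This step has a barrier of 5.3 kcal/mol. Just one starting conformer and arrangement of the partners was followed.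

B: And where does it finish?

A: The step comes with a reaction energy of -21.1 kcal/mol, from one end of the path to the other. The potential aims to copy ωB97M-V with def2-TZVPD.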